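`CC(C)C[C@@H:6]([CH:7]=[CH2:8])[O:9][C:1]#[N:3]`

C6 of the reactant in `CC(C)C[C@@H:6]([CH:7]=[CH2:8])[O:9][C:1]#[N:3]>>CC(C)C/[CH:6]=[CH:7]/[CH2:8][N:3]=[C:1]=[O:9]` bears, besides its hydrogen, an isobutyl group, a vinyl group made up of C7 and C8, and the cyanate oxygen O9, which is joined to the cyano group of C1 and N3. The step drawn here, read from left to right, is a [3,3]-sigmatropic rearrangement of an allylic cyanate or thiocyanate to an isocyanate or isothiocyanate. The reactant is an open-chain allylic cyanate with a stereocentre at C6, and the product is an open-chain isocyanate in which that stereocentre is gone. C8, the terminal methylene carbon of the vinyl group, carries no substituent in the reactant; N3, the terminal atom of the cyano group, likewise has no further partner. The new N3-C8 bond forms, and O9-C6 breaks. At the saddle point, the reacting atoms form a ring of six atoms. C1-O9 rises to a double bond, and N3-C1 drops from a triple to a double bond. C6-C7 rises to a double bond, and C7-C8 drops to a single bond. The product's alkene carries the isobutyl group on C6 and the methylene carbon C8 on C7, drawn trans to each other. Barriers are told in electronic energy, at B3LYP-D3(BJ)/def2-SVP; nothing was optimised in a solvent model: the gas-phase geometries are kept, and the energy in such a model is computed on them as they are; every barrier is taken from the reactant at its lowest located minimum. This step has a barrier of 11.5 kcal/mol in a conductor-like polarizable continuum model of acetonitrile and one of 10.7 kcal/mol in the SMD (solvation model based on density) continuum model of acetonitrile; that makes a shift of -0.8 kcal/mol. Across the 384 steps counted in this class, the shift of the barrier has -0.7 kcal/mol as its median and -1.3 kcal/mol to -0.3 kcal/mol as the span of eight in ten; this step belongs to those counted and lies within that span. As for a further step of this class, the estimate of the barrier in the SMD model of acetonitrile is the value in the conductor-like model of acetonitrile less 0.7 kcal/mol, in most cases within 0.6 kcal/mol, the farthest that the span runs from its median; the margin speaks of the shift alone and leaves open whether either model is right; at 0.6 kcal/mol the margin is over half of the median's 0.7 kcal/mol: the rule says which way the barrier shifts rather than how far. For the step at hand, 11.5 kcal/mol less 0.7 kcal/mol gives 10.8 kcal/mol; in the SMD model of acetonitrile the calculation finds 10.7 kcal/mol, and that leaves 0.1 kcal/mol, inside the margin; had nothing been taken off, 0.8 kcal/mol would lie between the two.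

How often such an estimate holds was counted on some computed cases of the class; for further cases it may hold less often.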